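`COC(OC)[C@@H:6]1[C:4](=O)[CH:3]=[C:8]1Cl`

Start with the groups on the four-membered ring of the reactant, and you will see what each reacting atom carries. C6 bears a hydrogen and a dimethoxymethyl group. C8 bears a chlorine. C4 is the carbonyl carbon, and C3, with its hydrogen, is doubly bonded to C8. Here is the reaction as drawn: `COC(OC)[C@@H:6]1[C:4](=O)[CH:3]=[C:8]1Cl>>COC(OC)/[CH:6]=[C:8](\Cl)[CH:3]=[C:4]=O`. As drawn, from left to right, this step is an electrocyclic ring opening of a cyclobutenone to a vinylketene.

What has to change? C4-C6 breaks, so the ring opens. C3-C8 drops to a single bond, while C8-C6 and C4-C3 each rise to a double bond. Now for the energy: how high is the barrier for this change, and how far does that number differ from level to level? The level is B3LYP-D3(BJ)/def2-SVP in the gas phase and the energies are given in electronic energy, unless something else is named; a barrier is counted from the reactant at its lowest located minimum. The saddle point and the minima on both sides were optimised at B3LYP-D3(BJ)/def2-SVP, and every other level you meet here is a single point on those structures.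

Begin with the shifts. What does the dispersion term do? At B3LYP-D3(BJ)/def2-SVP, in electronic energy, the D3(BJ) dispersion term moves the barrier, counted from the reactant at its lowest located minimum, by 0.3 kcal/mol, which counts as about the same. And what about a change of basis set? In electronic energy in the gas phase, the change from B3LYP-D3(BJ)/def2-SVP to B3LYP/6-31G(d)//B3LYP-D3(BJ)/def2-SVP moves the barrier, counted from the reactant at its lowest located minimum, by 0.0 kcal/mol, which counts as about the same (this shift includes the effect of dropping the dispersion correction). Now take the two remaining levels, one basis set at a time. In electronic energy in the gas phase, the change from B3LYP-D3(BJ)/def2-SVP to ωB97X-D/def2-SVP//B3LYP-D3(BJ)/def2-SVP raises the barrier, counted from the reactant at its lowest located minimum, by 5.5 kcal/mol. Then comes the last of them: in electronic energy in the gas phase, the change from B3LYP-D3(BJ)/def2-SVP to ωB97X-D/6-311+G(d,p)//B3LYP-D3(BJ)/def2-SVP raises the barrier, counted from the reactant at its lowest located minimum, by 3.5 kcal/mol.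

So what are the barriers themselves? Keep the same order of levels. The calculation starts you off with a barrier in electronic energy above the reactant at its lowest located minimum at B3LYP-D3(BJ)/def2-SVP in the gas phase that comes to 23.8 kcal/mol. Next stands a barrier in electronic energy above the reactant at its lowest located minimum at B3LYP/def2-SVP//B3LYP-D3(BJ)/def2-SVP in the gas phase that comes to 24.1 kcal/mol. After that you have a barrier in electronic energy above the reactant at its lowest located minimum at B3LYP/6-31G(d)//B3LYP-D3(BJ)/def2-SVP in the gas phase that comes to 23.8 kcal/mol. The ring opening then shows a barrier in electronic energy above the reactant at its lowest located minimum at ωB97X-D/def2-SVP//B3LYP-D3(BJ)/def2-SVP in the gas phase that comes to 29.2 kcal/mol. The series closes with a barrier in electronic energy above the reactant at its lowest located minimum at ωB97X-D/6-311+G(d,p)//B3LYP-D3(BJ)/def2-SVP in the gas phase that comes to 27.2 kcal/mol.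

What about the two ends of the step, the cyclobutenone and the vinylketene? For these, the calculation has a reaction energy of -0.5 kcal/mol in electronic energy between the separate, relaxed molecules of the two sides at B3LYP-D3(BJ)/def2-SVP in the gas phase. Next you read a reaction energy of -1.3 kcal/mol in electronic energy between the separate, relaxed molecules of the two sides at B3LYP/def2-SVP//B3LYP-D3(BJ)/def2-SVP in the gas phase. Then there is a reaction energy of 0.2 kcal/mol in electronic energy between the separate, relaxed molecules of the two sides at B3LYP/6-31G(d)//B3LYP-D3(BJ)/def2-SVP in the gas phase. The opening also comes with a reaction energy of 4.6 kcal/mol in electronic energy between the separate, relaxed molecules of the two sides at ωB97X-D/def2-SVP//B3LYP-D3(BJ)/def2-SVP in the gas phase. Finally, you have a reaction energy of 2.3 kcal/mol in electronic energy between the separate, relaxed molecules of the two sides at ωB97X-D/6-311+G(d,p)//B3LYP-D3(BJ)/def2-SVP in the gas phase.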